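The groups at the reacting atoms can be read off the drawing: `O=[N+]([O-])[C:5](CCC/[CH:6]=[CH:2]/[CH:9]=[CH2:7])=[CH2:1]>>O=[N+]([O-])[C@:5]12CCC[C@@H:6]1[CH:2]=[CH:9][CH2:7][CH2:1]2`. As drawn, from left to right, this step is an intramolecular Diels-Alder reaction. The reactant is one open chain with an unsaturated unit at each end. At one end, C5 carries a nitro group and is double-bonded to C1, a terminal methylene carbon. At the other end stands a diene of four carbons in the order C6, C2, C9, C7: C7 is a terminal methylene carbon, C2 and C9 each bear one hydrogen, and C6 bears one hydrogen and the tether. That tether, three methylene groups long, joins C6 to C5. The product is a fused bicyclic molecule, a six-membered ring and a five-membered ring sharing the new bond C6-C5. The other new bond, C7-C1, closes between the two methylene ends. The six-membered ring runs C5, C1, C7, C9, C2, C6; the five-membered ring consists of C5, C6 and the tether. C1-C5, C2-C6 and C7-C9 each drops to a single bond, and C9-C2 rises to a double bond. In the product, C5 bears the nitro group and three carbons, and C6 bears one hydrogen and three carbons.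

By reaction energy is meant the difference between the reactant and the product, each at its lowest located minimum; the energies are electronic, in the gas phase; only the level of the energy changes: the geometries are those of B3LYP-D3(BJ)/def2-SVP. This step's reaction energy is -30.9 kcal/mol at B3LYP-D3(BJ)/def2-SVP and -24.1 kcal/mol at B3LYP-D3(BJ)/def2-TZVP; that is a shift of +6.8 kcal/mol. Within the class, over 360 counted steps, the median shift is +6.1 kcal/mol, with eight of ten between +5.0 kcal/mol and +7.9 kcal/mol; among those counted, this step lies inside that span. As to a further step of the class, the class's rule gives its reaction energy at B3LYP-D3(BJ)/def2-TZVP as the one at B3LYP-D3(BJ)/def2-SVP plus 6.1 kcal/mol; the margin is 1.8 kcal/mol, as far as that span reaches from the median; the margin tells how well the one level can stand in for the other in this class, not how accurate either is. On this step: -30.9 kcal/mol plus 6.1 kcal/mol gives -24.8 kcal/mol, where B3LYP-D3(BJ)/def2-TZVP gives -24.1 kcal/mol, a gap of 0.7 kcal/mol, inside the margin. For steps of this kind the more reliable ωB97M-V/def2-TZVP puts the reaction energy about 10 kcal/mol lower than B3LYP-D3(BJ)/def2-TZVP does, which would make it about -34 kcal/mol for this step.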